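`c1ccc([C:6]#[N+:5][S-:4])cc1.[CH:3]#[CH:7]>>c1ccc(-[c:6]2[n:5][s:4][cH:7][cH:3]2)cc1`

`[CH:6]#[N+:5][S-:4].[CH:3]#[CH:7]>>[cH:6]1[n:5][s:4][cH:7][cH:3]1`

Each of the two reactions drawn here, read from left to right, is a 1,3-dipolar cycloaddition of a nitrile sulfide to an alkyne.

One group is all that differs between the two structures: C6 of the nitrile sulfide carries a phenyl ring in the phenyl member and a hydrogen atom in the hydrogen member. The reacting chain of the nitrile sulfide is the same in each: C6 is triply bonded to N5, which bears a formal positive charge, and N5 is singly bonded to S4, which bears a formal negative charge. The partner in both members is ethyne, whose C3 and C7 are joined by a triple bond and carry one hydrogen each. Two bonds form, the same two in both members: C6-C3 and S4-C7. The drawing marks no bond as breaking; C6-N5 and C3-C7, triple in the reactants, stand in the products as ring bonds. The varied group sits directly on a reacting atom, C6, where the new C6-C3 bond forms. The phenyl ring is joined to C6 through one of its carbons and has no part in either forming bond. Each product is a neutral isothiazole, a five-membered ring of three carbons, one nitrogen and one sulfur. Its atoms run C6, N5, S4, C7, C3 around the ring. The phenyl member gives the isothiazole with the phenyl ring on C6; the hydrogen member gives the unsubstituted isothiazole, with hydrogen on C6.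

The zero of both barriers is the separated molecules; one set of geometries, from B3LYP-D3(BJ)/def2-SVP, serves both kinds of energy, and the harmonic frequencies come from there too; the numbers compared are barriers at B3LYP-D3(BJ)/def2-SVP in the gas phase; no lower barrier is named where the two lie within 1.0 kcal/mol; for the free energies every molecule counts as an ideal gas at 1 atm and 298.15 K; the free energy, unlike the electronic energy, counts that two separate molecules give up free motion to reach one saddle point. In electronic energy the barrier is 6.5 kcal/mol for the phenyl member and 5.6 kcal/mol for the hydrogen member, a gap of 0.9 kcal/mol: too close to call. The phenyl member's barrier stands at 16.6 kcal/mol and the hydrogen member's at 14.8 kcal/mol in free energy; the gap is 1.8 kcal/mol, and the lower barrier is the hydrogen member's. With the change of the kind of energy the phenyl member's barrier moves by +10.1 kcal/mol and the hydrogen member's by +9.2 kcal/mol; taken as the hydrogen member's barrier less the phenyl member's, the gap is -0.9 kcal/mol in electronic energy and -1.8 kcal/mol in free energy, a move of 0.9 kcal/mol. For the 312 pairs counted in this class, which 247 reactions make up, a gap moves by 0.4 kcal/mol in the median where a barrier moves by 11.5 kcal/mol (sizes alone), and by 1.0 kcal/mol or less in eight pairs of ten; 99 of the pairs have a gap that is called in electronic energy: in free energy the order is kept in 73 of these, turned round in none and too close to call in 26; the count holds this pair too. When a further pair of the class is taken up, the gap in electronic energy stands for the gap in free energy, give or take 1.0 kcal/mol in eight cases of ten; against a gap's 0.4 kcal/mol, a barrier's own median move is 11.5 kcal/mol: twice as much or more; the 1.0 kcal/mol comes from the spread of the gaps' moves and holds nothing of the error of the harmonic treatment. The gap of this pair moves by 0.9 kcal/mol, which lies within the 1.0 kcal/mol of eight in ten; the order of the two is too close to call in electronic energy and called in free energy, with the hydrogen member the lower.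

How often such an estimate holds was counted on some computed cases of the class; for further cases it may hold less often.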